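Student: How high is the barrier of this step, and how far does that number differ from one level of theory to another?

Tutor: Start with the bonds in the step as drawn, `COC(=O)[N:7]=[N+:4]=[N-:5].CC(C)(C)[CH:8]=[CH2:2]>>COC(=O)[N:7]1[N:4]=[N:5][C@@H:8](C(C)(C)C)[CH2:2]1`. Two bonds form, N7-C2 and N5-C8. N7-N4 drops to a single bond, and C2-C8 drops to a single bond as well. Now look at where the groups stand. N7 carries the ester group, C8 carries the tert-butyl group, and C2 is the methylene end of the carbon-carbon double bond. N7 ends up joined to C2 and N5 to C8, so a ring closes through N7, N4, N5, C8 and C2.

As drawn, from left to right, this step is a 1,3-dipolar cycloaddition of an azide to an alkene.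

At the saddle point the reacting atoms form a ring of five atoms. The saddle point and the minima on both sides were optimised at B3LYP-D3(BJ)/def2-SVP, and every other level here is a single point on those structures. That leaves two open questions. How high is the saddle point at each level? And how far does each level stand from the level of the geometry?

Unless something else is named, barriers are counted from the separated molecules and given in electronic energy, in the gas phase, at B3LYP-D3(BJ)/def2-SVP. The optimisation itself yields a 14.3 kcal/mol barrier in electronic energy above the separated molecules at B3LYP-D3(BJ)/def2-SVP in the gas phase.

Now to the single points. The first swaps the basis set alone and gives an 18.3 kcal/mol barrier in electronic energy above the separated molecules at B3LYP-D3(BJ)/def2-TZVP//B3LYP-D3(BJ)/def2-SVP in the gas phase. The second keeps that basis set, swaps the functional, and gives an 18.2 kcal/mol barrier in electronic energy above the separated molecules at PBE0-D3(BJ)/def2-TZVP//B3LYP-D3(BJ)/def2-SVP in the gas phase. A third functional enters with another basis set, and the result is a 20.4 kcal/mol barrier in electronic energy above the separated molecules at ωB97X-D/6-311+G(d,p)//B3LYP-D3(BJ)/def2-SVP in the gas phase. The fourth single point pairs that third functional with the basis set of the first two, and it comes to a 23.3 kcal/mol barrier in electronic energy above the separated molecules at ωB97X-D/def2-TZVP//B3LYP-D3(BJ)/def2-SVP in the gas phase.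

Now the reaction energies, in the same order. The level of the geometry has a reaction energy of -32.2 kcal/mol in electronic energy between the separate, relaxed molecules of the two sides at B3LYP-D3(BJ)/def2-SVP in the gas phase. The first single point has a reaction energy of -25.0 kcal/mol in electronic energy between the separate, relaxed molecules of the two sides at B3LYP-D3(BJ)/def2-TZVP//B3LYP-D3(BJ)/def2-SVP in the gas phase. The second has a reaction energy of -34.3 kcal/mol in electronic energy between the separate, relaxed molecules of the two sides at PBE0-D3(BJ)/def2-TZVP//B3LYP-D3(BJ)/def2-SVP in the gas phase. For the third the calculation finds a reaction energy of -34.9 kcal/mol in electronic energy between the separate, relaxed molecules of the two sides at ωB97X-D/6-311+G(d,p)//B3LYP-D3(BJ)/def2-SVP in the gas phase. The fourth closes the series with a reaction energy of -31.6 kcal/mol in electronic energy between the separate, relaxed molecules of the two sides at ωB97X-D/def2-TZVP//B3LYP-D3(BJ)/def2-SVP in the gas phase.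

Back to the saddle point and your second question: how far does each barrier stand from the one of the optimisation? Take the basis set swap again: set against B3LYP-D3(BJ)/def2-SVP, B3LYP-D3(BJ)/def2-TZVP//B3LYP-D3(BJ)/def2-SVP raises the barrier, counted from the separated molecules, by 4.0 kcal/mol; both barriers are in electronic energy in the gas phase. For the second single point, set against B3LYP-D3(BJ)/def2-SVP, PBE0-D3(BJ)/def2-TZVP//B3LYP-D3(BJ)/def2-SVP raises the barrier, counted from the separated molecules, by 3.9 kcal/mol; both barriers are in electronic energy in the gas phase. For the third, set against B3LYP-D3(BJ)/def2-SVP, ωB97X-D/6-311+G(d,p)//B3LYP-D3(BJ)/def2-SVP raises the barrier, counted from the separated molecules, by 6.1 kcal/mol; both barriers are in electronic energy in the gas phase. And for the fourth, set against B3LYP-D3(BJ)/def2-SVP, ωB97X-D/def2-TZVP//B3LYP-D3(BJ)/def2-SVP raises the barrier, counted from the separated molecules, by 9.0 kcal/mol; both barriers are in electronic energy in the gas phase.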